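`C[O:2][C:8][CH2:3]C(F)(F)F`

H3-C8 has to form and H3-C3 has to break in `C[O:2][C:8][CH2:3]C(F)(F)F>>C[O:2]/[CH:8]=[CH:3]/C(F)(F)F`. As drawn, from left to right, this step is a 1,2-shift of hydrogen in a singlet carbene.

A sceptic starts by reading the drawing atom by atom and taking nothing else on trust. On the left, C8 carries O2 and C3, and it carries no hydrogen at all. C3 carries H3, one further hydrogen and the trifluoromethyl group. O2 carries a methyl group on its other side. On the right, the former H3 stands on C8, and C3-C8 rises to a double bond as drawn. C3 keeps its other hydrogen and the trifluoromethyl group, and O2 stays bound to C8. Both sides hold the same atoms, so nothing enters and nothing leaves. Neither side bears a formal charge. H3 has to cross between two neighbouring carbons, C3 and C8, and those two atoms are the place to look.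

Two conventions apply from here on. The level is B3LYP-D3(BJ)/def2-SVP in the gas phase and the energies are given in electronic energy, unless something else is named; a barrier is counted from the minimum at the reactant end of the path. Bond orders are Wiberg bond orders in the IAO basis.

Where does H3 stand between C3 and C8 on the way up? In the calculation, 52% into the stretch of the path in which the bonds change, the electronic energy at B3LYP-D3(BJ)/def2-SVP in the gas phase stands at 24.7 kcal/mol above the minimum at the reactant end of the path; H3-C8 is 1.35 Å long (bond order 0.40), H3-C3 is 1.31 Å long (0.49).

The trifluoromethyl group stays on C3 throughout, and the atom to keep an eye on is still H3.

Where does the transition state lie? The transition state comes at 56% of the stretch of the path in which the bonds change. Judged by how far the bond changes have come, the transition state is central. The path has a single stage.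

How high is that saddle point, counted honestly from the bottom of the path? The calculation gives a barrier of 24.9 kcal/mol in electronic energy above the minimum at the reactant end of the path at B3LYP-D3(BJ)/def2-SVP in the gas phase. A second calculation on the same geometry returns a barrier of 26.7 kcal/mol in electronic energy above the minimum at the reactant end of the path at ωB97M-V/def2-TZVP//B3LYP-D3(BJ)/def2-SVP in the gas phase.

One height proves little about the atoms, so back to H3. What has become of H3-C3 and H3-C8 on the other side of the top? 75% into the stretch of the path in which the bonds change, the electronic energy at B3LYP-D3(BJ)/def2-SVP in the gas phase stands at 16.6 kcal/mol above the minimum at the reactant end of the path; H3-C8 is 1.22 Å long (bond order 0.72), H3-C3 is 1.52 Å long (0.19). At 75% of that stretch the path is not yet at its end: the energy there lies 69.0 kcal/mol above the minimum at the product end of the path. The step has a reaction energy of -52.4 kcal/mol in electronic energy between the minima at the two ends of the path at B3LYP-D3(BJ)/def2-SVP in the gas phase.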